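Look at the two molecules as drawn: `C[C:8](C)=[CH:5]C1OCCO1.C[C:6](=[O:3])[O:9][OH:10]>>C[C:8]1(C)[C@@H:5](C2OCCO2)[O:10]1.C[C:6]([OH:3])=[O:9]`. What sits on the reacting atoms? C8 carries two methyl groups. Its partner in the double bond, C5, carries one hydrogen and a ring of five atoms, two of them oxygen. In the other molecule, O10 carries H10 and is bonded to O9. O9 is bonded to C6, and C6 also holds O3 and a methyl group.

Now compare the two sides, and you can see what has to change. C8-O10 and C5-O10 form, while O10-O9 and O10-H10 break. H10-O3 forms, so the hydrogen ends up on the other oxygen of the acid. C8-C5 drops to a single bond. O9-C6 rises to a double bond, and C6-O3 drops to a single bond.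

As drawn, from left to right, this step is an epoxidation of an alkene by a peracid (the Prilezhaev reaction).

The saddle point and the minima on both sides were optimised at B3LYP-D3(BJ)/def2-SVP, and every other level here is a single point on those geometries. So what can you ask? How high is the barrier at each level? And how far does each number stand from the one at the geometry's own level?

One convention comes in here: unless the sentence names something else, read every energy as electronic energy at B3LYP-D3(BJ)/def2-SVP in the gas phase and every barrier as measured from the separated molecules. At the geometry's own level, the calculation puts the step at a barrier of 4.8 kcal/mol in electronic energy above the separated molecules at B3LYP-D3(BJ)/def2-SVP in the gas phase. Now keep the geometries and change the basis set: this single point gives a barrier of 3.8 kcal/mol in electronic energy above the separated molecules at B3LYP-D3(BJ)/6-31G(d)//B3LYP-D3(BJ)/def2-SVP in the gas phase. What about the two other levels? The first of them yields a barrier of 22.7 kcal/mol in electronic energy above the separated molecules at M06-2X/def2-TZVP//B3LYP-D3(BJ)/def2-SVP in the gas phase. The second yields a barrier of 19.6 kcal/mol in electronic energy above the separated molecules at ωB97X-D/def2-TZVP//B3LYP-D3(BJ)/def2-SVP in the gas phase.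

And the two sides of the equation, taken in the same order? You begin with a -52.4 kcal/mol reaction energy in electronic energy between the separate, relaxed molecules of the two sides at B3LYP-D3(BJ)/def2-SVP in the gas phase. Next stands a -50.1 kcal/mol reaction energy in electronic energy between the separate, relaxed molecules of the two sides at B3LYP-D3(BJ)/6-31G(d)//B3LYP-D3(BJ)/def2-SVP in the gas phase. Then you read a -56.3 kcal/mol reaction energy in electronic energy between the separate, relaxed molecules of the two sides at M06-2X/def2-TZVP//B3LYP-D3(BJ)/def2-SVP in the gas phase. The last entry is a -53.3 kcal/mol reaction energy in electronic energy between the separate, relaxed molecules of the two sides at ωB97X-D/def2-TZVP//B3LYP-D3(BJ)/def2-SVP in the gas phase.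

Now go back to the barriers and set them against the geometry's own level. With B3LYP-D3(BJ)/def2-SVP as the reference, M06-2X/def2-TZVP//B3LYP-D3(BJ)/def2-SVP gives a barrier, counted from the separated molecules, that is 17.9 kcal/mol higher, in electronic energy in the gas phase. And the remaining level? With B3LYP-D3(BJ)/def2-SVP as the reference, ωB97X-D/def2-TZVP//B3LYP-D3(BJ)/def2-SVP gives a barrier, counted from the separated molecules, that is 14.8 kcal/mol higher, in electronic energy in the gas phase.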